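The reaction `[CH:2]#[N+:3][CH2-:5].C[C:9](C)=[N:8]C(F)(F)F>>C[C:9]1(C)[CH:2]=[N:3][CH2:5][N:8]1C(F)(F)F` brings together `[CH:2]#[N+:3][CH2-:5]` and `C[C:9](C)=[N:8]C(F)(F)F`. Two bonds form, C2-C9 and C5-N8, C2-N3 drops from a triple to a double bond, and C9-N8 drops to a single bond. The molecule that supplies C2 and C5 is the same in both reactions, with N3 between its two reacting ends. C9 carries two methyl groups in both as well. N8 carries the group that varies: the trifluoromethyl group in the reaction above and, in the cyanomethyl member with its partner `C[C:9](C)=[N:8]CC#N`, a cyanomethyl group. The varied group therefore sits directly on an atom that gains a bond, and N8 is joined to C9, the atom that takes up the other new bond. The product, `CC1(C)C=NCN1C(F)(F)F`, holds a five-membered ring.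

Three questions stand open. How high is the barrier in each member? What happens at C5-N8, the bond that forms at the atom bearing the group? And what happens at C2-C9, one atom further off?

The level is ωB97M-V/def2-TZVP//B3LYP-D3(BJ)/def2-SVP in the gas phase and the energies are given in electronic energy, unless something else is named; a barrier is counted from the separated molecules. In the calculation, going from the trifluoromethyl member to the cyanomethyl member raises the barrier in electronic energy above the separated molecules at ωB97M-V/def2-TZVP//B3LYP-D3(BJ)/def2-SVP in the gas phase by 4.5 kcal/mol, from 1.8 kcal/mol to 6.3 kcal/mol.

The two transition states come next. By bond order is meant the Wiberg bond order in the IAO basis, at B3LYP-D3(BJ)/def2-SVP. The group stands on N8. The bond to ask about next is C5-N8. The optimised structures show that C5-N8 at the transition state of the cyanomethyl member, 2.43 Å, is shorter than that bond at the transition state of the trifluoromethyl member, 2.61 Å. In bond order, the share of its change in bond order that C5-N8 has made at the transition state of the cyanomethyl member, 22%, is larger than that at the transition state of the trifluoromethyl member, 15%. Then comes C2-C9, the new bond at C9. For this bond, C2-C9 at the transition state of the trifluoromethyl member, 2.14 Å, is shorter than that bond at the transition state of the cyanomethyl member, 2.19 Å, and the share of its change in bond order that C2-C9 has made at the transition state of the trifluoromethyl member, 36%, and that at the transition state of the cyanomethyl member, 34%, are about the same. Which of the two new bonds has come further in the trifluoromethyl member? At the transition state of the trifluoromethyl member, C5-N8 is less advanced than C2-C9. And where on the path do the saddle points stand? The transition state is early in both members.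

Both paths end at the ring, and there the calculation finds that the reaction energy in electronic energy between the separate, relaxed molecules of the two sides at ωB97M-V/def2-TZVP//B3LYP-D3(BJ)/def2-SVP in the gas phase for the cyanomethyl member, -64.6 kcal/mol, is higher than that for the trifluoromethyl member, -67.0 kcal/mol. A second pair of computed barriers stands beside the first, and the barrier in electronic energy above the separated molecules at B3LYP-D3(BJ)/def2-SVP in the gas phase for the cyanomethyl member, 3.2 kcal/mol, is higher than that for the trifluoromethyl member, -1.0 kcal/mol. And the C5-N8 distance at the transition state, beside the barrier? In this pair the lower barrier in electronic energy above the separated molecules at ωB97M-V/def2-TZVP//B3LYP-D3(BJ)/def2-SVP in the gas phase goes with the longer C5-N8 distance at the transition state.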